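What sits on the reacting atoms in `N#C[C:3]#[N+:9][O-:7].O=C/[CH:2]=[CH:5]/c1ccco1>>N#C[C:3]1=[N:9][O:7][C@@H:2](C=O)[C@@H:5]1c1ccco1`? C3 carries a cyano group and is joined to N9, which carries O7. C5 and C2 share the double bond of the other molecule. C5 carries a furan ring, and C2 carries an aldehyde group.

As drawn, from left to right, this step is a 1,3-dipolar cycloaddition of a nitrile oxide to an alkene.

Which bonds must change? C3-C5 forms and O7-C2 forms, so a five-membered ring closes, C3-N9 drops to a double bond, and C5-C2 drops to a single bond.

What can be argued before any calculation? The forecaster reasoned that the cyano group would make the nitrile oxide reactive and electrophilic. It reasoned that the other partner would also be poor in electrons, and it expected an imperfect match. The s-cis arrangement at the transition state should cost a little, and it should add contact with the approaching oxygen. The forecaster expected a barrier a bit above that of the most favourable approach. The forecaster reasoned that two pi bonds would give way to two sigma bonds. It expected a strong release of energy, with extra help from the ring bearing the cyano group.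

What must be fixed before a barrier means anything? The convention comes first: what follows is electronic energy at ωB97M-V/def2-TZVP on geometries from B3LYP-D3(BJ)/def2-SVP in the gas phase wherever nothing else is named, with each barrier counted from the separated molecules. Under that convention the saddle point stands at a 15.1 kcal/mol barrier in electronic energy above the separated molecules at ωB97M-V/def2-TZVP//B3LYP-D3(BJ)/def2-SVP in the gas phase. On its height, the blind forecast of 11.0 kcal/mol for the barrier in electronic energy above the separated molecules at ωB97M-V/def2-TZVP//B3LYP-D3(BJ)/def2-SVP in the gas phase came out 4.1 kcal/mol too low.

Does vibration alter that figure? Going from electronic energy to electronic energy with zero-point energy at B3LYP-D3(BJ)/def2-SVP in the gas phase moves the barrier, counted from the separated molecules, by 0.0 kcal/mol, which counts as about the same. Counted this way, the step shows a 15.1 kcal/mol barrier in electronic energy with zero-point energy above the separated molecules at ωB97M-V/def2-TZVP//B3LYP-D3(BJ)/def2-SVP in the gas phase.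

What is the enthalpy of activation? It is the heat that must go in at constant pressure to carry the starting molecules up to the saddle point. Going from electronic energy to enthalpy at B3LYP-D3(BJ)/def2-SVP in the gas phase moves the barrier, counted from the separated molecules, by 0.4 kcal/mol, which counts as about the same. The calculation places the saddle point at a 14.7 kcal/mol barrier in enthalpy above the separated molecules at ωB97M-V/def2-TZVP//B3LYP-D3(BJ)/def2-SVP in the gas phase.

What happens once free energy is asked for? Going from electronic energy to free energy (harmonic, 1 atm) at B3LYP-D3(BJ)/def2-SVP in the gas phase raises the barrier, counted from the separated molecules, by 11.0 kcal/mol. Beside that shift stands a 26.1 kcal/mol barrier in free energy (harmonic, 1 atm) above the separated molecules at ωB97M-V/def2-TZVP//B3LYP-D3(BJ)/def2-SVP in the gas phase.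

Do the low modes matter? The answer comes as a 27.0 kcal/mol barrier in free energy (low modes after Grimme, 1 atm) above the separated molecules at ωB97M-V/def2-TZVP//B3LYP-D3(BJ)/def2-SVP in the gas phase.

And does the standard state matter? The harmonic treatment offers a 24.2 kcal/mol barrier in free energy (harmonic, 1 M) above the separated molecules at ωB97M-V/def2-TZVP//B3LYP-D3(BJ)/def2-SVP in the gas phase. The low-mode treatment offers a 25.1 kcal/mol barrier in free energy (low modes after Grimme, 1 M) above the separated molecules at ωB97M-V/def2-TZVP//B3LYP-D3(BJ)/def2-SVP in the gas phase.

Where does the step lead? The geometry method reports a -24.3 kcal/mol reaction energy in electronic energy between the minima at the two ends of the path at B3LYP-D3(BJ)/def2-SVP in the gas phase. The path ends with a -40.0 kcal/mol reaction energy in electronic energy between the minima at the two ends of the path at ωB97M-V/def2-TZVP//B3LYP-D3(BJ)/def2-SVP in the gas phase. The relaxed molecules show a -43.0 kcal/mol reaction energy in electronic energy between the separate, relaxed molecules of the two sides at ωB97M-V/def2-TZVP//B3LYP-D3(BJ)/def2-SVP in the gas phase. The blind forecast of -40.0 kcal/mol for the reaction energy in electronic energy between the separate, relaxed molecules of the two sides at ωB97M-V/def2-TZVP//B3LYP-D3(BJ)/def2-SVP in the gas phase came out 3.0 kcal/mol too high.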